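Start with what sits on the reacting atoms in `CC(C)C/[CH:4]=[CH:5]/[CH2:7][O:6][C:1](C(Cl)(Cl)Cl)=[NH:3]>>CC(C)C[C@H:4]([CH:5]=[CH2:7])[NH:3][C:1](C(Cl)(Cl)Cl)=[O:6]`. C1 carries the trichloromethyl group, is double-bonded to N3 and is single-bonded to O6. O6 leads to the methylene carbon C7, and C7 is joined to C5. C5 is double-bonded to C4, and C4 carries the isobutyl group.

The step drawn here, read from left to right, is a [3,3]-sigmatropic rearrangement of an allylic imidate to an amide (the Overman type).

N3-C4 forms and O6-C7 breaks. C1-O6 rises to a double bond and N3-C1 drops to a single bond, while C7-C5 rises to a double bond and C5-C4 drops to a single bond. At the saddle point N3, C1, O6, C7, C5 and C4 form a ring of six atoms in a chair.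

The forecaster reasoned that the cost would lie mainly in stretching the carbon-oxygen bond and partly losing both double bonds. The forecaster reasoned that the trichloromethyl group would make the nitrogen less basic and the carbon-oxygen bond readier to loosen. Alkyl substitution at C4 should slightly stabilize positive character developing there. For the overall change, the forecaster reasoned that the amide would be the much more stable arrangement. It expected a small offset from trading an internal alkene for a terminal one.

For the figures ahead, energies are given in electronic energy at ωB97M-V/def2-TZVP//B3LYP-D3(BJ)/def2-SVP in the gas phase, unless something else is named, and a barrier is counted from the reactant at its lowest located minimum. The calculation arrives at a barrier in electronic energy above the reactant at its lowest located minimum at ωB97M-V/def2-TZVP//B3LYP-D3(BJ)/def2-SVP in the gas phase that comes to 34.5 kcal/mol. The blind forecast of 27.0 kcal/mol for the barrier in electronic energy above the reactant at its lowest located minimum at ωB97M-V/def2-TZVP//B3LYP-D3(BJ)/def2-SVP in the gas phase came out 7.5 kcal/mol too low.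

The count can start elsewhere too: from the minimum at the reactant end of the path, the saddle point stands at a barrier in electronic energy above the minimum at the reactant end of the path at ωB97M-V/def2-TZVP//B3LYP-D3(BJ)/def2-SVP in the gas phase that comes to 34.4 kcal/mol.

Now the same geometries at other levels. On the geometries optimised at B3LYP-D3(BJ)/def2-SVP, the saddle point's and those of the minima on both sides, the barrier in electronic energy above the reactant at its lowest located minimum in the gas phase comes to 29.0 kcal/mol at B3LYP-D3(BJ)/def2-SVP, 36.7 kcal/mol at M06-2X/def2-TZVP, 31.9 kcal/mol at PBE0-D3(BJ)/def2-TZVP and 34.5 kcal/mol at ωB97M-V/def2-TZVP. As for the shifts, going from B3LYP-D3(BJ)/def2-SVP to M06-2X/def2-TZVP//B3LYP-D3(BJ)/def2-SVP, in electronic energy in the gas phase, raises the barrier, counted from the reactant at its lowest located minimum, by 7.7 kcal/mol. In the same way, going from B3LYP-D3(BJ)/def2-SVP to PBE0-D3(BJ)/def2-TZVP//B3LYP-D3(BJ)/def2-SVP, in electronic energy in the gas phase, raises the barrier, counted from the reactant at its lowest located minimum, by 2.9 kcal/mol.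

That leaves where the step leads. The separated molecules show a reaction energy of -17.0 kcal/mol in electronic energy between the separate, relaxed molecules of the two sides at ωB97M-V/def2-TZVP//B3LYP-D3(BJ)/def2-SVP in the gas phase. The blind forecast of -15.0 kcal/mol for the reaction energy in electronic energy between the separate, relaxed molecules of the two sides at ωB97M-V/def2-TZVP//B3LYP-D3(BJ)/def2-SVP in the gas phase came out 2.0 kcal/mol too high, which counts as a hit. The path itself ends with a reaction energy of -13.5 kcal/mol in electronic energy between the minima at the two ends of the path at ωB97M-V/def2-TZVP//B3LYP-D3(BJ)/def2-SVP in the gas phase. The calculation also holds a reaction energy of -15.6 kcal/mol in electronic energy between the minima at the two ends of the path at B3LYP-D3(BJ)/def2-SVP in the gas phase.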